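Start with what is drawn. The alkene `C/[CH:8]=[CH:1]/C` carries one methyl group on each of its two reacting carbons, C8 and C1, and nothing else. The amidine `[H]/N=[C:9](/C)[NH2:5]` has at its centre the carbon C9, which bears a methyl group, a doubly bonded imine nitrogen and the amino nitrogen N5. In the product `[H]/N=[C:9](/C)[C@@H:1](C)[C@H:8](C)[NH2:5]` the amino group has left C9 and sits on C8, while C9, still holding its imine nitrogen and its methyl group, is attached to C1. Two new bonds form, C9-C1 and N5-C8. The bond C9-N5 breaks. The bond C8-C1 drops to a single bond. The four reacting atoms C9, C1, C8 and N5 make up a ring of four atoms at the transition state.

What would one expect from these drawings alone? The forecaster reasoned that a single bond adding across a double bond through four centres should be costly. It reasoned that plain methyl groups on both partners should do nothing to ease the climb. The forecaster pictured C9 as the electrophilic site, flanked by two nitrogens, and expected the alkene to attack there while N5 was still attached. It thought that the nitrogen would swing over to C8 only once the carbon skeleton was linked, so that the path should fall into a carbon-carbon stage and then a nitrogen shift. The forecaster judged the breaking bond strong and the reaction roughly thermoneutral, and so it expected a central transition state.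

Now walk the path from the reactant end. Two conventions are needed: by bond order is meant the Wiberg bond order in the IAO basis, and what follows is electronic energy at B3LYP-D3(BJ)/def2-SVP in the gas phase wherever nothing else is named, with each barrier counted from the complex of the two partners.

On the way up, the thing to watch is how the two new contacts stand while N5 is still on C9: at 25% of the stretch of the path in which the bonds change the electronic energy at B3LYP-D3(BJ)/def2-SVP in the gas phase is 52.4 kcal/mol above the complex of the two partners, with C9-C1 at 2.22 Å (bond order 0.16), N5-C8 at 2.05 Å (0.19), C9-N5 at 1.49 Å (0.94).

Next comes the top of the hill. The calculation finds a 64.1 kcal/mol barrier in electronic energy above the complex of the two partners at B3LYP-D3(BJ)/def2-SVP in the gas phase. A single-point check on the same geometry yields a 66.2 kcal/mol barrier in electronic energy above the complex of the two partners at ωB97M-V/def2-TZVP//B3LYP-D3(BJ)/def2-SVP in the gas phase. On the height, the blind forecast of 55.0 kcal/mol for the barrier in electronic energy above the complex of the two partners at B3LYP-D3(BJ)/def2-SVP in the gas phase came out 9.1 kcal/mol too low.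

Where on the path does that summit sit? The transition state comes at 43% of the stretch of the path in which the bonds change. The blind forecast that the transition state would be central holds: judged by how far the bond changes have come, the transition state is central.

Beyond the summit, the bond to look at is the old link between C9 and N5, set against the two new ones: at 76% of the stretch of the path in which the bonds change the electronic energy at B3LYP-D3(BJ)/def2-SVP in the gas phase is 38.1 kcal/mol above the complex of the two partners, with C9-C1 at 1.69 Å (bond order 0.85), N5-C8 at 1.51 Å (0.95), C9-N5 at 1.81 Å (0.40). N5-C8 is ahead of C9-C1 in bond order here, so the guess that the nitrogen would reach C8 only once the carbon skeleton was linked does not hold.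

What remains is the sequence of events. For the nitrogen's two bonds, along the path N5-C8 changes before C9-N5. As to the carbon-carbon bond and the cleavage, the blind forecast that C9-C1 would change before C9-N5 along the path holds: along the path C9-C1 changes before C9-N5. Regarding the number of stages, the forecast that the path would run in two stages does not hold: along the path the bonds change in one stage.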